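`C[C@@:9]1(CC#N)[CH2:8][O:5][C:1]1=O`

Look at C9, which carries a methyl group and a cyanomethyl group: `C[C@@:9]1(CC#N)[CH2:8][O:5][C:1]1=O>>C[C:9](CC#N)=[CH2:8].O=[C:1]=[O:5]`. The step drawn here, read from left to right, is a loss of carbon dioxide from a beta-lactone ([2+2] cycloreversion to an alkene). What is the reactant? Four atoms make up its ring, C9, C8, O5 and C1, with C8 a methylene carbon and C1 the carbonyl carbon of the lactone, bearing an oxygen outside the ring. C9 is a stereocentre as drawn, with four different partners: methyl, cyanomethyl, C8 and C1. Which bonds break? Two: C9-C1 and C8-O5. What becomes of the pairs still joined? C9-C8 rises to a double bond, and O5-C1 rises to a double bond. You end with two molecules. One is an alkene that is also a nitrile, with C8 as its methylene end and no stereocentre. The other is carbon dioxide, built from C1, O5 and the carbonyl oxygen. The zero of every barrier is the reactant at its lowest located minimum; no structure was relaxed in a solvent model: each such model acts on the gas-phase geometries as they are; one level serves throughout, B3LYP-D3(BJ)/def2-SVP, and the energies are electronic. This step's barrier is 40.3 kcal/mol in the gas phase and 38.9 kcal/mol in a conductor-like polarizable continuum model of acetonitrile; the shift with the change of medium is -1.4 kcal/mol. Taking the 172 counted steps of the class together, the median shift of the barrier is -4.1 kcal/mol; eight of ten lie between -6.8 kcal/mol and -0.6 kcal/mol; this step belongs to those counted and lies within that span. For a further step that belongs to this class, the barrier in the gas phase less 4.1 kcal/mol serves as the estimate of the one in the conductor-like model of acetonitrile, in most cases within 3.5 kcal/mol (so far does the span reach from its median); the margin tells how well the one medium's barrier can stand in for the other's, nothing on the continuum model's accuracy; at 3.5 kcal/mol the margin is over half of the median's 4.1 kcal/mol: the rule says which way the barrier shifts rather than how far. Carried out on this step, the rule gives 40.3 kcal/mol less 4.1 kcal/mol, that is 36.2 kcal/mol, while the conductor-like model of acetonitrile gives 38.9 kcal/mol, a distance of 2.7 kcal/mol, inside the margin; with nothing taken off the gap would be 1.4 kcal/mol: on this step the rule does worse than leaving the barrier as it is.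

How often such an estimate holds was counted on some computed cases of the class; for further cases it may hold less often.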